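Start with what the forecaster had in front of it: the structures, the bonds that change, the level and the medium. It saw no number of the calculation. You begin where it began, with the drawing: `[CH:8]#[N+:3][NH-:7].COC[CH:5]=[C:9](C)C>>COC[C@@H:5]1[CH:8]=[N:3][NH:7][C:9]1(C)C`. As drawn, from left to right, this step is a 1,3-dipolar cycloaddition of a nitrile imine to an alkene. Partner A is `[CH:8]#[N+:3][NH-:7]`, which bears N3, N7 and C8, and partner B is `COC[CH:5]=[C:9](C)C`, which bears C5 and C9.

Read the labels with me. C9 carries two methyl groups, C5 carries a hydrogen and the methoxymethyl group, and C8 and N7 are the two ends of partner A. Which bonds must form? C8-C5 forms, N7-C9 forms, and a ring of five atoms closes in the product.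

What did the forecaster make of that? It reasoned that both new bonds would form in a single transition state. It expected C8 to approach C5, the less substituted alkene carbon. It expected the two methyl groups on C9 to make N7-C9 form reluctantly. The forecaster thought the nitrogen end would also have a longer reach. It concluded that C8-C5 should be clearly shorter than N7-C9 at the transition state. And the barrier? The forecaster thought nitrile imines reactive dipoles. It reasoned that the trisubstituted alkene would add some cost. It judged the methoxymethyl arm electronically mild and, mistakenly, remote: the arm sits directly on the reacting carbon C5. With that it guessed a figure for the barrier. It also expected the transition state to lie early along the path.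

Now to the calculation. What sort of path do you get? The path runs in one stage, and its transition state has a single imaginary frequency of 387i cm-1. What moves in that mode? Of the stretching of the two forming bonds in the imaginary mode, C8-C5 makes up 68%.

How wide apart do the reacting ends stand at that point? The optimised structure has C8-C5 at 2.27 Å at the transition state. The forecast of 2.15 Å for C8-C5 turned out 0.12 Å too short, which counts as a hit. For the nitrogen end, the same structure has N7-C9 at 2.47 Å. The forecast of 2.45 Å for N7-C9 turned out 0.02 Å too short, which counts as a hit. In the finished ring you arrive at C8-C5 at 1.51 Å at the product end of the path and N7-C9 at 1.49 Å.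

How far have the bonds come? The bond orders are of Wiberg's kind, in the IAO basis and the charges are IAO charges, at B3LYP-D3(BJ)/def2-SVP. The new bonds show a bond order of 0.27 for C8-C5 at the transition state and a bond order of 0.19 for N7-C9. Next to them stand a bond order of 2.10 for C8-N3, a bond order of 1.60 for C5-C9 and a bond order of 1.47 for N3-N7. Now express the new bonds as progress: C8-C5 stands at 27% of its change in bond order, and N7-C9 stands at 20% of its change in bond order. The blind forecast that the transition state would be early holds: the transition state is early.

And the frontier orbitals of the two partners? The gap from the HOMO of partner B to the LUMO of partner A at B3LYP-D3(BJ)/def2-SVP, 5.9 eV, is smaller than the gap from the HOMO of partner A to the LUMO of partner B at B3LYP-D3(BJ)/def2-SVP, 6.8 eV.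

What about the energies? The level is M06-2X/def2-TZVP//B3LYP-D3(BJ)/def2-SVP in the gas phase, the energies are given in electronic energy and a barrier is counted from the separated molecules, unless something else is named. Over the whole step, the calculation puts a reaction energy of -66.6 kcal/mol at M06-2X/def2-TZVP//B3LYP-D3(BJ)/def2-SVP in the gas phase, in electronic energy, between the separate, relaxed molecules of the two sides. On the way there you pay to bend the partners and collect from their contact: the 12.2 kcal/mol of electronic energy to distort partner A, the 8.0 kcal/mol of electronic energy to distort partner B and the electronic interaction energy of -14.7 kcal/mol between them add up to the barrier of 5.5 kcal/mol in electronic energy above the separated molecules at B3LYP-D3(BJ)/def2-SVP in the gas phase. Now the height itself: the step has a barrier of 10.9 kcal/mol at M06-2X/def2-TZVP//B3LYP-D3(BJ)/def2-SVP in the gas phase, in electronic energy, above the separated molecules. The blind forecast of 14.0 kcal/mol for the barrier in electronic energy above the separated molecules at M06-2X/def2-TZVP//B3LYP-D3(BJ)/def2-SVP in the gas phase turned out 3.1 kcal/mol too high.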